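No number of the calculation lay before the forecaster. It saw the drawing alone, with the bonds that change marked on it: `COCc1ccc(-[c:1]2[n:5][s:4][c:8](=O)[o:3]2)cc1>>COCc1ccc([C:1]#[N+:5][S-:4])cc1.O=[C:8]=[O:3]`. Anyone can read the same things off that drawing. On the left stands a five-membered ring of C1, N5, S4, C8 and O3, with a carbonyl oxygen on C8 and a benzene ring on C1, and that benzene ring bears a methoxymethyl group at its far end. On the right stand a chain of C1, N5 and S4, still attached to the benzene ring, and a carbon dioxide built from C8, O3 and the carbonyl oxygen. C1-O3 and S4-C8 break, and the ring comes apart into these two fragments. The step drawn here, read from left to right, is a loss of carbon dioxide from a 1,3,4-oxathiazol-2-one to a nitrile sulfide.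

What could be said from that alone, and what had to be assumed? The forecaster reasoned that the nitrile sulfide was an energy-rich product. It expected a late transition state for that reason, with both breaking bonds much extended. The forecaster assumed ordinary ring distances in the reactant. It reasoned that the sulfur-carbon bond was the longer and weaker of the two, and it expected that bond to stretch further at the saddle. The forecaster judged that conjugation with the benzene ring should ease the climb somewhat. It thought that fragmentations of this ring family needed heating, and it inferred its barrier from that.

Each of those assumptions needs a number to stand against, and the geometry comes ahead of any energy. Where does the carbon-oxygen bond begin, and how far does it go? The optimised structures give C1-O3 measuring 1.37 Å at the reactant end of the path and then C1-O3 measuring 2.05 Å at the transition state. The forecast of 1.95 Å for C1-O3 is 0.10 Å shorter than the calculated value and counts as a hit.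

What of the other breaking bond? Here the path runs from S4-C8 measuring 1.79 Å at the reactant end of the path to S4-C8 measuring 2.20 Å at the transition state. The forecast of 2.35 Å for S4-C8 is 0.15 Å longer than the calculated value and counts as a hit. The guess that S4-C8 would stretch further does not hold, though: it remains the longer bond, but C1-O3 has lengthened more.

What does the passage cost in energy? A height needs fixed terms, and here the level is M06-2X/def2-TZVP//B3LYP-D3(BJ)/def2-SVP in the gas phase and the energies are given in free energy (harmonic, 1 M), unless something else is named; a barrier is counted from the minimum at the reactant end of the path. With those terms the calculation gives a barrier of 36.8 kcal/mol in free energy (harmonic, 1 M) above the minimum at the reactant end of the path at M06-2X/def2-TZVP//B3LYP-D3(BJ)/def2-SVP in the gas phase. The blind forecast of 33.0 kcal/mol for the barrier in free energy (harmonic, 1 M) above the minimum at the reactant end of the path at M06-2X/def2-TZVP//B3LYP-D3(BJ)/def2-SVP in the gas phase lies 3.8 kcal/mol under the calculated value.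

And where does the step end? The path closes with a 7.1 kcal/mol reaction energy in free energy (harmonic, 1 M) between the minima at the two ends of the path at M06-2X/def2-TZVP//B3LYP-D3(BJ)/def2-SVP in the gas phase.

That leaves the question of position: how far has each bond come? Answering it takes a measure of bonding, and here charges are IAO charges and bond orders are Wiberg bond orders in the IAO basis, at B3LYP-D3(BJ)/def2-SVP. The two breaking bonds stand at a C1-O3 bond order of 0.27 at the transition state and an S4-C8 bond order of 0.52. The structure also carries a C1-N5 bond order of 2.22 and a C8-O3 bond order of 1.55.

What happens to the electrons on the atoms involved? Around sulfur the path runs from 0.35 e on S4 at the reactant end of the path to 0.10 e on S4 at the transition state. Around the carbonyl carbon it runs from 0.37 e on C8 at the reactant end of the path to 0.52 e on C8 at the transition state.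

Does the path pause anywhere? The path has a single stage, with a synchronicity of 0.81 at the transition state.

Which bond has gone further? C1-O3 is further along than S4-C8 at the transition state. In figures, C1-O3 has covered 74% of the way to its product bond order at the transition state, and S4-C8 has covered 50% of the way to its product bond order. The two breaking bonds have made 62% of their change in bond order on average. The blind forecast that the transition state would be late holds: this is a late transition state.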